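`Clc1ccc(/[CH:8]=[CH:1]\[CH2:5][O:7][CH:3]=[CH2:2])cc1`

One bond has to be made and one has to be broken: C2-C8 forms, and O7-C5 breaks. The reactant `Clc1ccc(/[CH:8]=[CH:1]\[CH2:5][O:7][CH:3]=[CH2:2])cc1` carries a vinyl ether unit, C2, C3 and O7, joined through the methylene C5 to the alkene C1, C8, whose C8 end bears the chlorophenyl ring. In the product `Clc1ccc([C@@H:8]([CH2:2][CH:3]=[O:7])[CH:1]=[CH2:5])cc1` the remaining four bonds of the chain have exchanged their character. C3-O7 rises to a double bond and becomes the aldehyde carbonyl. C5-C1 rises to a double bond and becomes the terminal vinyl group. C2-C3 drops to a single bond, and C1-C8 drops to a single bond. C8 ends as a stereocentre that holds the aryl ring, the vinyl group and the new methylene C2. At the saddle point the reacting atoms C2, C3, O7, C5, C1 and C8 form a ring of six atoms in a chair shape. The saddle point and the minima on both sides were optimised at B3LYP-D3(BJ)/def2-SVP in the gas phase, and every other level enters as a single point on those structures. How high is the barrier at the level of the geometries, and what does each of the other levels give for it? The convention comes beforehand: barriers are counted from the reactant at its lowest located minimum; unless something else is named they are given in electronic energy, in the gas phase, at B3LYP-D3(BJ)/def2-SVP. The optimisation level yields a barrier of 30.5 kcal/mol in electronic energy above the reactant at its lowest located minimum at B3LYP-D3(BJ)/def2-SVP in the gas phase. The step ends with a reaction energy of -13.7 kcal/mol in electronic energy between the separate, relaxed molecules of the two sides at B3LYP-D3(BJ)/def2-SVP in the gas phase. What is the share of the dispersion term? The single point with that term left out has a barrier of 34.5 kcal/mol in electronic energy above the reactant at its lowest located minimum at B3LYP/def2-SVP//B3LYP-D3(BJ)/def2-SVP in the gas phase. Accordingly, at B3LYP-D3(BJ)/def2-SVP, in electronic energy, the D3(BJ) dispersion term lowers the barrier, counted from the reactant at its lowest located minimum, by 4.0 kcal/mol. With the other small basis set the calculation finds a barrier of 32.8 kcal/mol in electronic energy above the reactant at its lowest located minimum at B3LYP/6-31G(d)//B3LYP-D3(BJ)/def2-SVP in the gas phase. Against the level of the geometries, in electronic energy in the gas phase, the change from B3LYP-D3(BJ)/def2-SVP to B3LYP/6-31G(d)//B3LYP-D3(BJ)/def2-SVP raises the barrier, counted from the reactant at its lowest located minimum, by 2.3 kcal/mol. The reaction energy there is a reaction energy of -12.0 kcal/mol in electronic energy between the separate, relaxed molecules of the two sides at B3LYP/6-31G(d)//B3LYP-D3(BJ)/def2-SVP in the gas phase. The next level comes out with a barrier of 37.4 kcal/mol in electronic energy above the reactant at its lowest located minimum at M06-2X/6-31G(d)//B3LYP-D3(BJ)/def2-SVP in the gas phase. For this pair, in electronic energy in the gas phase, the change from B3LYP-D3(BJ)/def2-SVP to M06-2X/6-31G(d)//B3LYP-D3(BJ)/def2-SVP raises the barrier, counted from the reactant at its lowest located minimum, by 6.9 kcal/mol. Two levels remain, and they differ from each other in basis set only. For one of them, in electronic energy in the gas phase, the change from B3LYP-D3(BJ)/def2-SVP to ωB97X-D/def2-SVP//B3LYP-D3(BJ)/def2-SVP raises the barrier, counted from the reactant at its lowest located minimum, by 7.3 kcal/mol. For its partner, in electronic energy in the gas phase, the change from B3LYP-D3(BJ)/def2-SVP to ωB97X-D/def2-TZVP//B3LYP-D3(BJ)/def2-SVP raises the barrier, counted from the reactant at its lowest located minimum, by 5.7 kcal/mol.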